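At the reactant end of the path, every bond still stands as drawn on the left of this scheme: `C/[CH:3]=[N+:8](/C)[O-:2].CC[C:6](C)=[CH2:1]>>CC[C@@:6]1(C)[C@H:3](C)[N:8](C)[O:2][CH2:1]1`.

The step drawn here, read from left to right, is a 1,3-dipolar cycloaddition of a nitrone to an alkene.

On the left, the molecule with the formal charges has C3 carrying a hydrogen and a methyl group, and C3 is double-bonded to N8. N8 bears a methyl group and the formal positive charge, and its neighbour O2 bears the formal negative charge. In the other molecule, C6 carries a methyl group and an ethyl group, and it is double-bonded to the methylene end C1.

On the right, the formal charges are gone and two new bonds stand in the drawing: C3-C6 forms, and O2-C1 forms. C3-N8 drops to a single bond, and C6-C1 drops to a single bond. Read around the drawn molecule, the ring runs from C3 through N8, O2, C1 and C6 back to C3, which makes five ring atoms. C3 keeps its methyl group and its hydrogen, N8 keeps its methyl group, and C6 keeps its methyl and ethyl groups. C3 and C6 are drawn as stereocentres.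

From here the calculation follows these atoms along the path. What follows is electronic energy at B3LYP-D3(BJ)/def2-SVP in the gas phase, with each barrier counted from the complex of the two partners, wherever nothing else is named. The charges are IAO charges and the bond orders are of Wiberg's kind, in the IAO basis.

Where does the transition state lie? The transition state lies at 49% of the stretch of the path in which the bonds change. The atoms to look at there are C3 with C6, and O2 with C1: at 49% of the stretch of the path in which the bonds change, the electronic energy at B3LYP-D3(BJ)/def2-SVP in the gas phase is 21.1 kcal/mol above the complex of the two partners, with C3-C6 at 2.20 Å (bond order 0.40), O2-C1 at 2.07 Å (0.39). At the transition state the reacting atoms form a ring of five atoms, in the exo arrangement.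

How high is the barrier at this saddle point? The calculation gives a barrier of 21.1 kcal/mol in electronic energy above the complex of the two partners at B3LYP-D3(BJ)/def2-SVP in the gas phase. Beside it stands a barrier of 25.9 kcal/mol in electronic energy above the complex of the two partners at ωB97M-V/def2-TZVP//B3LYP-D3(BJ)/def2-SVP in the gas phase.

How far have the two forming bonds come at the transition state? Early or late is judged here by the bond orders: on average the two forming bonds have come 41% of their way at the transition state (early under 40%, late over 60%), which makes it central; the place on the way, in per cent of the stretch, is a second measure.

Do C3-C6 and O2-C1 change together, or one after the other? Along the path C3-C6 and O2-C1 change together. In numbers, C3-C6 is half changed at 55% of the stretch of the path in which the bonds change, and O2-C1 is half changed at 56% of that stretch. The path has a single stage.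

Then the same four atoms, C3, C6, O2 and C1, come back into view: at 98% of the stretch of the path in which the bonds change, the electronic energy at B3LYP-D3(BJ)/def2-SVP in the gas phase is 9.6 kcal/mol below the complex of the two partners, with C3-C6 at 1.66 Å (bond order 0.91), O2-C1 at 1.53 Å (0.91).

At 98% of that stretch the path is not yet at its end: the energy there lies 10.2 kcal/mol above the minimum at the product end of the path. The step has a reaction energy of -19.8 kcal/mol in electronic energy between the minima at the two ends of the path at B3LYP-D3(BJ)/def2-SVP in the gas phase.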